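`FC(F)(F)[C:2]([CH:7]=[CH2:3])=[CH2:5].N#C[C:9]#[CH:4]>>N#C[C:9]1=[CH:4][CH2:3][CH:7]=[C:2](C(F)(F)F)[CH2:5]1`

`C[C:2]([CH:7]=[CH2:3])=[CH2:5].N#C[C:9]#[CH:4]>>C[C:2]1=[CH:7][CH2:3][CH:4]=[C:9](C#N)[CH2:5]1`

Read from left to right, both reactions drawn here are of one class: each is a Diels-Alder reaction with an alkyne as the dienophile.

Same in both the trifluoromethyl member and the methyl member: the alkyne, propiolonitrile, with hydrogen on C4 and the cyano group on C9. Also the same is the diene skeleton, a butadiene with C3 and C5 as its methylene ends and C7 and C2 as its inner carbons. Two bonds form, C3-C4 and C5-C9, each joining a diene end to an alkyne carbon. No bond breaks as drawn. C2-C5 and C3-C7 each drop to a single bond, C7-C2 rises to a double bond, and the triple bond C4-C9 becomes a double bond.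

The one change is the group on C2: trifluoromethyl in one member, methyl in the other. C2 belongs to the diene but forms neither of the two new bonds. It stands right next to C5, which does form one, and the group's own carbon lies outside the reacting atoms.

Each product is a cyclohexadiene, a six-membered ring of C2, C7, C3, C4, C9 and C5. The methylene carbons C3 and C5 separate its two double bonds, and C5 lies between the group-bearing C2 and the cyano-bearing C9.

Each structure is the one optimised in the gas phase, with the solvent model added by a single-point calculation; the numbers compared are electronic energies at B3LYP-D3(BJ)/def2-SVP; a barrier means, for both members, the height above the separated molecules; no lower barrier is named where the two lie within 1.0 kcal/mol.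

In the gas phase one finds a barrier of 13.2 kcal/mol for the trifluoromethyl member and of 13.8 kcal/mol for the methyl member: 0.6 kcal/mol apart, and so too close to call.

In a conductor-like polarizable continuum model of acetonitrile, the trifluoromethyl member has a barrier of 12.0 kcal/mol and the methyl member one of 13.1 kcal/mol; between the two lies a gap of 1.1 kcal/mol, the trifluoromethyl member being the lower.

The barriers move by -1.2 kcal/mol for the trifluoromethyl member and by -0.7 kcal/mol for the methyl member between the gas phase and the conductor-like model of acetonitrile; with its sign, as the methyl member's barrier less the trifluoromethyl member's, the gap reads +0.6 kcal/mol and then +1.1 kcal/mol: a move of 0.5 kcal/mol.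

With 195 pairs of 214 reactions of this class counted, the sizes of the moves have these medians: 0.7 kcal/mol for a barrier, 0.5 kcal/mol for a gap; for eight of ten gaps the move is 0.9 kcal/mol or less; the order that is called in the gas phase, in 122 pairs, stands in the conductor-like model of acetonitrile in 108, is turned round in none and is too close to call in 14; the class's count takes in this pair too.

Where a further pair of the class comes in, the gap in the gas phase carries over to the conductor-like model of acetonitrile as it is, within 0.9 kcal/mol in eight cases of ten; a barrier by itself moves by 0.7 kcal/mol in the median, more than a gap (0.5 kcal/mol) but less than twice as far; these numbers are on the change of medium alone, not on how true the continuum model is.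

This pair's gap moves by 0.5 kcal/mol, within the allowance of 0.9 kcal/mol; the order of the two is too close to call in the gas phase and called in the conductor-like model of acetonitrile, with the trifluoromethyl member the lower.

How often such an estimate holds was counted on some computed cases of the class; for further cases it may hold less often.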